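`c1ccc([CH2:1][S:6][S@@:5](C2CCC2)=[O:9])cc1`

Which groups sit on the reacting atoms? A phenyl ring stands on C1 and a cyclobutyl ring on S5 in `c1ccc([CH2:1][S:6][S@@:5](C2CCC2)=[O:9])cc1>>C1CC([S:5][OH:9])C1.c1ccc([CH:1]=[S:6])cc1`.

The step drawn here, read from left to right, is a syn elimination of a thiosulfinate over five centres, giving a thiocarbonyl compound and a sulfenic acid.

What does the reactant hold at its reacting atoms? In `[O:9]=[S@@:5]([S:6][CH2:1]c1ccccc1)C1CCC1`, C1 is a methylene carbon with two hydrogens, one of them H1, and a single bond to S6. S6 has two neighbours, C1 and S5. S5 is a stereocentre, with a double bond to O9, a single bond to S6 and the cyclobutyl ring as its three substituents.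

Which bonds change? H1-C1 breaks and H1-O9 forms, carrying H1 from carbon to oxygen. S6-S5 breaks. C1-S6 rises to a double bond, and S5-O9 drops to a single bond. At the saddle point the reacting atoms C1, S6, S5, O9 and H1 form a ring of five atoms.

What does each product bear? In `[OH:9][S:5]C1CCC1`, S5 bears the cyclobutyl ring and a hydroxyl group made of O9 and the former H1. In `[S:6]=[CH:1]c1ccccc1`, C1 bears the phenyl ring, one hydrogen and S6.

Gas phase, electronic energies, barriers from the reactant at its lowest located minimum; the geometries come from B3LYP-D3(BJ)/def2-SVP.

+2.1 kcal/mol: by so much this step's barrier moves from M06-2X/def2-TZVP, 24.2 kcal/mol, to ωB97M-V/def2-TZVP, 26.3 kcal/mol.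

In its class the 96 steps computed alike have a median move of +2.1 kcal/mol; eight of ten moves range from +1.8 kcal/mol to +2.2 kcal/mol: this step lies inside that span.

Take what M06-2X/def2-TZVP gives for the barrier of a next step computed alike, add the class's median, and the result estimates the ωB97M-V/def2-TZVP barrier within an allowance of 0.3 kcal/mol: the sum lay that near in eight of ten or more of the steps counted.

Before anything is added, this step's two barriers stand 2.1 kcal/mol apart; after the median is added the sum, 26.3 kcal/mol, stands 0.0 kcal/mol away, within the allowance.

This step does not belong to the 96 steps counted.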